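`CCC(=O)[C:7](/[CH:2]=[N:8]/C)=[C:9](\C)[CH3:3]`

The carbon C7 carries a ketone carbonyl with an ethyl group on its far side, and it also carries the imine carbon C2. C2 is double-bonded to N8, and N8 bears a methyl group. C7 is double-bonded to C9, and C9 bears two methyl groups. One of these is C3, which holds the hydrogen H3. The reaction as drawn is `CCC(=O)[C:7](/[CH:2]=[N:8]/C)=[C:9](\C)[CH3:3]>>CCC(=O)/[C:7](=[CH:2]/[NH:8]C)[C:9](C)=[CH2:3]`.

The step drawn here, read from left to right, is a [1,5] sigmatropic shift of hydrogen from a methyl group, cis to the imine carbon and facing the lone pair of nitrogen, to the nitrogen of a 1-azadiene, giving a dienamine.

In the drawing, H3-N8 forms and H3-C3 breaks. In the same step C3-C9 rises to a double bond and C7-C2 rises to a double bond, while C9-C7 drops to a single bond and C2-N8 drops to a single bond.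

One would expect the lone pair on N8 to take up H3 more readily than a carbon terminus. The forecaster reasoned that the ketone on C7 should help too, since the product would link the N8 lone pair to the carbonyl through C2 and C7. The forecaster expected a barrier below the all-carbon case. The forecaster pictured H3 midway between C3 and N8 at the transition state, and it expected the two bonds to change together. Both ends of the step were thought to be conjugated and of similar stability, so the transition state should lie in the middle. The forecaster expected the pi bonds to shift smoothly with the hydrogen, in a single stage.

For the energies that come next, unless something else is named, barriers are counted from the minimum at the reactant end of the path and given in electronic energy, in the gas phase, at B3LYP-D3(BJ)/def2-SVP. For the bonds, by bond order is meant the Wiberg bond order in the IAO basis, by charge the IAO charge.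

On H3, with its two neighbours N8 and C3, the calculation finds that at 26% of the stretch of the path in which the bonds change, the electronic energy at B3LYP-D3(BJ)/def2-SVP in the gas phase is 10.3 kcal/mol above the minimum at the reactant end of the path, with H3-N8 at 1.73 Å (bond order 0.11), H3-C3 at 1.12 Å (0.81).

Where on the way does the transition state lie? The transition state lies at 48% of the stretch of the path in which the bonds change. The blind forecast that the transition state would be central holds: the two forming and breaking bonds have made 49% of their change in bond order at the transition state, on average: by that measure (under 40% early, over 60% late) it is central; where it lies on the way, in per cent of the stretch, is another measure.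

How high is the climb? The calculation offers a barrier of 23.4 kcal/mol above the minimum at the reactant end of the path, in electronic energy at ωB97M-V/def2-TZVP//B3LYP-D3(BJ)/def2-SVP in the gas phase. The path's own figure is a barrier of 18.1 kcal/mol above the minimum at the reactant end of the path, in electronic energy at B3LYP-D3(BJ)/def2-SVP in the gas phase. The blind forecast of 30.0 kcal/mol for the barrier in electronic energy above the minimum at the reactant end of the path at B3LYP-D3(BJ)/def2-SVP in the gas phase turned out 11.9 kcal/mol too high.

Do H3-C3 and H3-N8 change together or one after the other? The blind forecast that the two bonds would change together along the path is left without a verdict here.

As for the overall shape of the path, the forecast that the path would run in one stage holds: along the path the bonds change in one stage.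

Back at H3, with N8 and C3 on either side, the computed path shows that at 74% of the stretch of the path in which the bonds change, the electronic energy at B3LYP-D3(BJ)/def2-SVP in the gas phase is 5.3 kcal/mol above the minimum at the reactant end of the path, with H3-N8 at 1.04 Å (bond order 0.78), H3-C3 at 1.77 Å (0.10).

The path goes on beyond the point at 74% of that stretch: the energy there is still 11.9 kcal/mol above the minimum at the product end of the path. The whole step has a reaction energy of -6.6 kcal/mol between the minima at the two ends of the path, in electronic energy at B3LYP-D3(BJ)/def2-SVP in the gas phase.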